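In `Clc1ccccc1[C:7]#[N+:2][S-:6].CC(C)(C)[C:8]#[CH:9]>>CC(C)(C)[c:8]1[c:7](-c2ccccc2Cl)[n:2][s:6][cH:9]1` two bonds have to be made, C7-C8 and S6-C9, and two triple bonds, C7-N2 and C8-C9, become bonds of a ring. The reactants are `Clc1ccccc1[C:7]#[N+:2][S-:6]` and `CC(C)(C)[C:8]#[CH:9]`, and the product is `CC(C)(C)c1csnc1-c1ccccc1Cl`. The step drawn here, read from left to right, is a 1,3-dipolar cycloaddition of a nitrile sulfide to an alkyne.

The nitrile sulfide is a chain of three atoms, C7, N2 and S6: a triple bond joins C7 to N2, a single bond joins N2 to S6, and the formal charges stand as plus on N2 and minus on S6. At C7 sits an ortho-chlorophenyl group: C7 is bonded to a carbon of a benzene ring, and the chlorine stands on the ring carbon next to it. S6 and N2 carry no substituent. The alkyne has its triple bond between C8 and C9. C8 bears a tert-butyl group, whose quaternary carbon is bonded directly to C8 and carries three methyl groups. C9 is the terminal carbon of the alkyne and bears one hydrogen. The new bond C7-C8 joins the carbon with the aryl group to the carbon with the tert-butyl group, and these two substituents end up on neighbouring ring atoms. The new bond S6-C9 joins the sulfur end of the chain to the carbon that bears the hydrogen. The product holds a five-membered ring of three carbons, one nitrogen and one sulfur. Going round it from C7, the atoms run N2, S6, C9, C8 and back to C7. None of the bonds of the reactants breaks outright, and the nitrogen-sulfur bond of the nitrile sulfide stays as a bond of the ring. The formal charges of the nitrile sulfide are gone in the product, which is drawn neutral at every atom. In the product, C7 carries the ortho-chlorophenyl group, C8 the tert-butyl group and C9 its hydrogen, while N2 and S6 are bare ring atoms.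

How far a bond has come means the share that it has made of its change in Wiberg bond order between the path's two ends; energies are electronic, at B3LYP-D3(BJ)/def2-SVP, in the gas phase, counted from the complex of the two partners. 20.2 kcal/mol is the barrier, -66.3 kcal/mol the reaction energy. At the saddle point C7-C8 measures 2.45 Å (bond order 0.22) and S6-C9 measures 2.58 Å (bond order 0.28). There the two forming bonds have come 20% of their way on the mean; in its class, 205 steps computed alike, the median is 18% and eight of ten lie between 16% and 20%: this step lies at the upper edge of that span, within a point of its end. These steps split at their median reaction energy, -75.4 kcal/mol: the more downhill half has its saddle points at a median of 17%, the other half at 19%: in this class the bonds have come less far at the saddle points of the more downhill steps; this step is of the less downhill half. The 87 classes computed alike, cut in three by their median reaction energies: in the most downhill third (-107.9 kcal/mol to -31.5 kcal/mol) the classes' saddle points lie at a median of 27%, in the middle third at 39%, in the third at the uphill end (-9.5 kcal/mol to +39.7 kcal/mol) at 51%; this step's class, at -75.4 kcal/mol, is of the first third; for related steps textbooks know this direction, the more downhill the earlier the saddle point, as the Hammond postulate. In this step's class the bonds have come within 2 points of the class's median in eight of ten or more of the steps: so much to allow for on a next step of the class; less far the more downhill that next step is. With the geometries unchanged, a better level, ωB97M-V/def2-TZVP, gives this step a reaction energy of -76.0 kcal/mol. At ωB97M-V/def2-TZVP the median reaction energy for this step's class would be about -83 kcal/mol in place of -75.4 kcal/mol.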